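Which bonds have to be made, and which broken, between the labelled atoms of `C1CC1/[C:4](=[CH:6]/[CH:7]=[CH2:3])[CH:2]=[CH2:5]>>C1CC1[C:4]1=[CH:2][CH2:5][CH2:3][CH:7]=[CH:6]1`?

As drawn, from left to right, this step is a 6 pi electrocyclic ring closure.

One bond forms, C3-C5, and none breaks. The other five bonds on the list stay in place as links between the same atoms and change their order.

What does the reactant consist of? Six carbons stand in an open chain, in the sequence C5, C2, C4, C6, C7, C3. Three double bonds lie along it: C2-C5, C6-C4 and C3-C7. The single bonds C4-C2 and C7-C6 link them. The two ends of the chain, C3 and C5, are methylene ends.

What sits on the reacting atoms? C4 bears a cyclopropyl ring, the one substituent on the chain, and no hydrogen. C2, C6 and C7 each carry one hydrogen, and C3 and C5 carry two each. Across the C6-C4 double bond, as drawn, C7 and C2 stand on the same side, and the cyclopropyl ring stands opposite C7. The cyclopropyl ring itself has no bond on the list of changes.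

How do the bonds of the chain change? C3-C5 forms and closes the chain into a ring. C3-C7 drops to a single bond, C6-C4 drops to a single bond, and C2-C5 drops to a single bond. C7-C6 rises to a double bond, and C4-C2 rises to a double bond.

What is new in the product `[CH:7]1=[CH:6][C:4](C2CC2)=[CH:2][CH2:5][CH2:3]1`? It is a six-membered carbon ring. C3 and C5, the former chain ends, are now neighbours in that ring, each a methylene group between two carbons. C4 keeps its cyclopropyl ring, which now stands as a substituent on the six-membered ring.

Counted from the reactant at its lowest located minimum; in this class one molecule passes through the saddle point; all at B3LYP-D3(BJ)/def2-SVP, geometries and harmonic frequencies too, as an ideal gas at 298.15 K and 1 atm. Added here are the changes in zero-point energy and thermal enthalpy and the entropy term, which is minus the temperature times the change in entropy. In electronic energy 28.0 kcal/mol, in free energy 28.2 kcal/mol: this reaction's correction comes to +0.2 kcal/mol. One molecule keeps its translation and nearly all its rotation: the entropy term alone comes to +1.2 kcal/mol.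

173 reactions counted for the class: a median correction of +0.8 kcal/mol, four in five between 0.0 kcal/mol and +1.3 kcal/mol; here it lies inside that range. Adding 0.8 kcal/mol to the electronic barrier of each of these reactions gave the one in free energy to within 0.8 kcal/mol in at least four cases in five: the margin to keep. Here: 28.8 kcal/mol by the sum, 28.2 kcal/mol by the calculation: 0.6 kcal/mol apart, inside the margin.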